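What do the two molecules in this step carry at their reacting atoms, and which bonds change between those atoms?

Start with the groups on the reacting atoms in this drawing: `CC[C:1]#[N+:7][CH2-:9].Fc1cc(F)cc([C:4]#[N:6])c1>>CC[C:1]1=[N:7][CH2:9][N:6]=[C:4]1c1cc(F)cc(F)c1`. As drawn, from left to right, this step is a 1,3-dipolar cycloaddition of a nitrile ylide to a cyano group.

The left-hand molecule, `[CH2-:9][N+:7]#[C:1]CC`, is the nitrile ylide. An ethyl group stands on C1, and a triple bond links C1 to N7, which carries the positive formal charge. N7 is bonded in turn to C9, a methylene end with two hydrogens and the negative formal charge. The partner, `[N:6]#[C:4]c1cc(F)cc(F)c1`, has a cyano group, with C4 triple-bonded to N6, on a benzene ring. Two fluorine atoms stand on that ring, each meta to the cyano group. C4 is bonded to the ring, and N6 is the terminal atom of the cyano group.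

Two bonds form. C1-C4 joins the carbon bearing the ethyl group to the carbon bearing the difluorophenyl ring, and C9-N6 joins the methylene end to the nitrogen of the cyano group.

The product, `CC[C:1]1=[N:7][CH2:9][N:6]=[C:4]1c1cc(F)cc(F)c1`, contains a five-membered ring and carries no formal charges. C4-N6 is drawn as a double bond there, and the triple bond of the ylide is drawn as a double bond as well. C9 stands as a methylene group between N7 and N6.

All barriers rest on electronic energies from B3LYP-D3(BJ)/def2-SVP; every barrier is taken from the separated molecules; every structure stays as optimised in the gas phase; a solvent model changes the energy alone. For this step a barrier of 3.3 kcal/mol in the gas phase stands beside one of 4.4 kcal/mol in a conductor-like polarizable continuum model of acetonitrile: a change of +1.1 kcal/mol. Among the steps counted for the class, 34 in all, the median shift of the barrier is +2.0 kcal/mol; eight of ten lie between +0.4 kcal/mol and +3.8 kcal/mol; this step belongs to those counted and lies within that span. If a further step of this class is in question, the class's rule gives that step's barrier in the conductor-like model of acetonitrile as the one in the gas phase plus 2.0 kcal/mol; the margin on that is 1.8 kcal/mol, the span's greatest distance from the median; the margin speaks of the shift alone and leaves open whether the continuum model is right; at 1.8 kcal/mol the margin is over half of the median's 2.0 kcal/mol: the rule says which way the barrier shifts rather than how far. For the step at hand, 3.3 kcal/mol plus 2.0 kcal/mol gives 5.3 kcal/mol; computed in the conductor-like model of acetonitrile, the barrier is 4.4 kcal/mol; the gap, 0.9 kcal/mol, lies inside the margin; had nothing been added, 1.1 kcal/mol would lie between the two.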